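`N=[C:6]([CH3:1])[CH3:3].CC[CH:4]=[O:2]`

Bonds C4-C1, O2-H3, C1-C6 and C3-H3 are the ones to make and break in `N=[C:6]([CH3:1])[CH3:3].CC[CH:4]=[O:2]>>N=[C:6]=[CH2:3].CC[CH:4]([OH:2])[CH3:1]`. In this step a carbon-carbon bond forms, a hydrogen-oxygen bond forms, a carbon-carbon bond breaks, a carbon-hydrogen bond breaks, a carbon-carbon single bond becomes a double bond and a carbon-oxygen double bond becomes a single bond; the steps of its class, steps that start from two molecules, taken from a public data set and computed anew, all share this pattern of bonds between the same elements. The class takes in which changing bonds share an atom and leaves out all else in a structure; in size the members go up to 10 non-hydrogen atoms. The imine is that of acetone: C6 carries a double bond to a nitrogen that has one hydrogen, plus two methyl groups, C1 and C3, and H3 is one of the three hydrogens on C3. The aldehyde is propanal: C4 carries a double bond to O2, an ethyl group and one hydrogen. Each of C6 and C4 has three neighbours as drawn, and both reactants are neutral. On the imine side, C1-C6 breaks, which takes the methyl group C1 off C6, and C3-H3 breaks, which takes H3 off C3. On the aldehyde side, C4-C1 forms and O2-H3 forms. C4-O2 drops to a single bond, and C3-C6 rises to a double bond. At the saddle point the reacting atoms form a ring of six atoms: C1, C6, C3, H3, O2 and C4. New in the products: C6 bears two double bonds, to C3 and to nitrogen, in a ketenimine with C3 as its methylene end, and C4 bears the methyl group C1 and a hydroxyl group, in a secondary alcohol. B3LYP-D3(BJ)/def2-SVP for energies, geometries and harmonic frequencies alike, ideal gases at 298.15 K and 1 atm each; in this class two molecules meet at the saddle point, and barriers count from the separated molecules. The Gibbs free energy of activation is the electronic barrier plus the changes in zero-point energy and thermal enthalpy, plus the entropy term, which is minus the temperature times the change in entropy. This step's barrier goes from 88.1 kcal/mol in electronic energy to 98.0 kcal/mol in free energy: by +9.9 kcal/mol. Two molecules become one unit at the saddle point, so free motion turns into vibration: the entropy term alone comes to +13.1 kcal/mol. 48 steps of the class are counted: their median correction is +10.3 kcal/mol, and four of five run from +8.5 kcal/mol to +12.5 kcal/mol; this step's correction lies inside that range. To estimate a further step of this class, add 10.3 kcal/mol to its electronic barrier and expect to be within 2.2 kcal/mol, as for at least four in five counted steps. The rule's answer for this step is 98.4 kcal/mol, the calculated barrier 98.0 kcal/mol; they part by 0.4 kcal/mol: inside the margin. On the same geometries the more reliable ωB97M-V/def2-TZVP gives this step an electronic barrier of 96.2 kcal/mol.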